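The forecaster in this case worked from a drawing. It saw the two structures, the list of bonds that change, the level and the medium, and it saw no number of the calculation: no energy, no length, no bond order.

The step as drawn is `[H]/N=C1/[C:6](N)(/[C:9](C)=[N:8]/[H])[C:3]1(C)[OH:4]>>[H]/N=C(/[C:6](N)=[C:9](/C)[NH2:8])[C:3](C)=[O:4]`. On the left stands a three-membered carbon ring. Its members are C3, C6 and a third carbon that bears an imine outside the ring. C3 carries a methyl group and the hydroxyl group O4-H4. C6 carries an amino group and a side chain through C9, which has a methyl group and the imine bond to N8. On the right the ring is gone and the chain is open. C6-C3 breaks, O4-H4 breaks and N8-H4 forms, so H4 passes from oxygen to nitrogen. C3-O4 rises to a double bond, C6-C9 gains double-bond character and C9-N8 drops to a single bond. The reacting atoms H4, O4, C3, C6, C9 and N8 form a ring of six atoms at the transition state.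

From this drawing the forecaster reasoned that the step should release a great deal of energy. It thought that opening the three-membered ring with its exocyclic imine would give up all the energy stored in that unit. The forecaster argued that the new conjugation across the ketone, the alkene and the nitrogen lone pairs should add to this. The forecaster reasoned that the hydroxyl group on C3 should push electrons into the forming carbonyl, and that N8 would be a good proton acceptor. It also thought that the amino group on C6 would ease the loosening of the bond to C3. The forecaster concluded that all this should ease the barrier of a carbon-carbon cleavage. For the same reason the transition state was expected to lie early on the path. The carbon-carbon bond should then be only moderately stretched beyond its ring value, and the proton should still be mostly attached to oxygen. The oxygen-hydrogen distance would be only slightly elongated.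

The calculation now takes over, with the energies ahead of the geometry. For these energies, what follows is electronic energy at ωB97M-V/def2-TZVP on geometries from B3LYP-D3(BJ)/def2-SVP in the gas phase wherever nothing else is named, with each barrier counted from the minimum at the reactant end of the path. Opening the ring comes with a reaction energy in electronic energy between the minima at the two ends of the path at ωB97M-V/def2-TZVP//B3LYP-D3(BJ)/def2-SVP in the gas phase that comes to -29.3 kcal/mol. The climb comes out as a 5.5 kcal/mol barrier in electronic energy above the minimum at the reactant end of the path at ωB97M-V/def2-TZVP//B3LYP-D3(BJ)/def2-SVP in the gas phase. The blind forecast of 22.0 kcal/mol for the barrier in electronic energy above the minimum at the reactant end of the path at ωB97M-V/def2-TZVP//B3LYP-D3(BJ)/def2-SVP in the gas phase lies 16.5 kcal/mol over the calculated value.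

The motion across the barrier has its signature in a single imaginary frequency of 323i cm-1. Of the stretching of the three forming and breaking bonds in the imaginary mode, C6-C3 makes up 60%, and of the stretching of the three forming and breaking bonds in the imaginary mode, N8-H4 makes up 35%.

In the optimised structures the ring bond appears as C6-C3 measuring 1.63 Å at the reactant end of the path, then as C6-C3 measuring 1.92 Å at the transition state. The forecast of 2.05 Å for C6-C3 is 0.13 Å longer than the calculated value and counts as a hit. The bond from oxygen to the travelling hydrogen appears as O4-H4 measuring 0.99 Å at the reactant end of the path, then as O4-H4 measuring 1.04 Å at the transition state. The forecast of 1.20 Å for O4-H4 is 0.16 Å longer than the calculated value. The bond to nitrogen comes in with N8-H4 measuring 1.56 Å, then N8-H4 measuring 1.02 Å at the product end of the path.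

A second view of the structure needs a convention of its own: bond orders are Wiberg bond orders in the IAO basis and charges are IAO charges, at B3LYP-D3(BJ)/def2-SVP. The two bonds on their way out show a bond order of 0.63 for O4-H4 at the transition state and a bond order of 0.52 for C6-C3. The incoming bond shows a bond order of 0.24 for N8-H4. The skeleton's other three bonds show a bond order of 1.17 for C3-O4, a bond order of 1.16 for C6-C9 and a bond order of 1.66 for C9-N8. Expressed as progress, C6-C3 has covered 34% of the way to its product bond order, and O4-H4 has covered 15% of the way to its product bond order. N8-H4 has covered 14% of the way to its product bond order, and the three forming and breaking bonds have made 21% of their change in bond order on average. Along the path the bonds change in one stage, and along the path N8-H4 and O4-H4 change together. As to position on the path, the blind forecast that the transition state would be early holds: the transition state is early.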